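`N#Cc1cccc(-c2ccc[n:4][c:8]2[N:6]=[N+:1]=[N-:3])c1`

N4-N3, C8-N6 and N1-N3 are the three bonds at stake in `N#Cc1cccc(-c2ccc[n:4][c:8]2[N:6]=[N+:1]=[N-:3])c1>>N#Cc1cccc(-c2ccc[n:4]3[c:8]2[n:6][n:1][n:3]3)c1`. As drawn, from left to right, this step is an azide-tetrazole ring closure.

What is the reactant? It is a pyridine ring with two substituents on neighbouring carbons. The ring nitrogen is N4, and the ring carbon bonded to it is C8. C8 carries the azide chain through N6. The next ring carbon along carries a benzene ring, and that benzene ring has a cyano group meta to the link between the two rings.

How is the azide drawn? It is a chain of three nitrogens: N6, N1 and N3. N6 is bonded to C8 and has a double bond to N1. N1 carries the formal positive charge and has a second double bond, to N3. N3 is the end of the chain and carries the formal negative charge. N4 bears no substituent and has two ring bonds.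

Which atoms have to meet? N3 and N4 are four bonds apart, along the path through N1, N6 and C8.

What happens to the bonds? N4-N3 forms, and it is the one new bond. No bond breaks as drawn. C8-N6 gains double-bond character. N1-N3 is drawn double in the reactant and as a ring bond in the product.

What is new in the product? A five-membered ring of four nitrogens and one carbon shares N4 and C8 with the six-membered ring. N4 bears three ring bonds, N3 bears two, and the formal charges of the azide are absent.

Geometries from B3LYP-D3(BJ)/def2-SVP; on them electronic energies in the gas phase, barriers from the reactant at its lowest located minimum. From B3LYP-D3(BJ)/def2-SVP to B3LYP-D3(BJ)/def2-TZVP this step's barrier goes from 19.4 kcal/mol to 19.6 kcal/mol: by +0.2 kcal/mol. In its class, 355 steps computed alike, the same change comes to -0.1 kcal/mol in the median and to between -0.5 kcal/mol and +0.7 kcal/mol in eight of ten: this step lies inside that span. A small median move, -0.1 kcal/mol: on a next step of this class computed alike allow for 0.8 kcal/mol around the barrier at B3LYP-D3(BJ)/def2-SVP with the median added: so near the sum came to the barrier at B3LYP-D3(BJ)/def2-TZVP in eight of ten or more of these steps. On this step itself 19.4 kcal/mol with the median added gives 19.3 kcal/mol, 0.3 kcal/mol from the 19.6 kcal/mol at B3LYP-D3(BJ)/def2-TZVP: within that allowance.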